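The bonds at stake in `C/[N:2]=[CH:7]\N.N/[CH:1]=[CH:8]/O>>C[N:2]1[CH:7](N)[CH:8](O)[CH:1]1N` are C7-C8 and N2-C1, which have to be made, and C8-C1 and C7-N2, the two double bonds as drawn. Check that against the drawing, atom by atom. C8-C1 drops to a single bond. C7-N2 drops to a single bond. No group leaves: every atom of the two partners turns up again in the drawn product.

Do not trust the shorthand; read the partners one at a time. In `C/[N:2]=[CH:7]\N`, N2 carries a methyl group and C7 an amino group, and the two atoms are tied to each other. In `N/[CH:1]=[CH:8]/O`, C1 carries an amino group and C8 a hydroxyl group, and these two atoms are likewise tied to each other. The drawn product `C[N:2]1[CH:7](N)[CH:8](O)[CH:1]1N` keeps all four groups on the same atoms. N2 is joined to C7 and C1, and C8 is joined to C7 and C1, so N2, C7, C8 and C1 make a ring of four atoms. C7-C8 joins two carbons, N2-C1 a nitrogen and a carbon. C7 and C1 both bear an amino group, and only the labels tell them apart.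

Terms come out in the open before any figure is accepted. The level is B3LYP-D3(BJ)/def2-SVP in the gas phase and the energies are given in electronic energy, unless something else is named; a barrier is counted from the complex of the two partners. Bond orders are Wiberg bond orders in the IAO basis and charges are IAO charges.

Now the atoms to watch are C7 and C8, and N2 and C1. What separates C7 from C8, and N2 from C1, on the climb? At 25% of the stretch of the path in which the bonds change the electronic energy at B3LYP-D3(BJ)/def2-SVP in the gas phase is 46.7 kcal/mol above the complex of the two partners, with C7-C8 at 2.00 Å (bond order 0.28), N2-C1 at 2.48 Å (0.06).

Where does the transition state lie? The transition state comes at 37% of the stretch of the path in which the bonds change. Early or late? Judged by how far the bond changes have come, the transition state is early. How high is that saddle point? The calculation gives a barrier of 55.1 kcal/mol in electronic energy above the complex of the two partners at B3LYP-D3(BJ)/def2-SVP in the gas phase. Beside that figure stands a barrier of 55.3 kcal/mol in electronic energy above the complex of the two partners at ωB97M-V/def2-TZVP//B3LYP-D3(BJ)/def2-SVP in the gas phase. The path has a single stage.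

The two bonds to test once more are C7-C8 and N2-C1. What do they show on the other side of the transition state? At 99% of the stretch of the path in which the bonds change the electronic energy at B3LYP-D3(BJ)/def2-SVP in the gas phase is 15.0 kcal/mol above the complex of the two partners, with C7-C8 at 1.54 Å (bond order 0.95), N2-C1 at 1.69 Å (0.84). At 99% of that stretch the path is not yet at its end: the energy there lies 19.4 kcal/mol above the minimum at the product end of the path. The step has a -4.4 kcal/mol reaction energy in electronic energy between the minima at the two ends of the path at B3LYP-D3(BJ)/def2-SVP in the gas phase.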